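`[CH2:3]=[N+:4]=[N-:6].c1cc(C[C:7]#[CH:1])co1>>c1cc(C[C:7]2=[CH:1][N:6]=[N:4][CH2:3]2)co1`

`COC(=O)[CH:3]=[N+:4]=[N-:6].c1cc(C[C:7]#[CH:1])co1>>COC(=O)[C@@H:3]1[N:4]=[N:6][CH:1]=[C:7]1Cc1ccoc1`

The two reactions drawn here belong to one class: read from left to right, each is a 1,3-dipolar cycloaddition of a diazo compound to an alkyne.

One swap separates the two drawings: the hydrogen member has a hydrogen on C3, and the methoxycarbonyl member has a methoxycarbonyl group, a methyl ester, in that same place. The diazo compound is a chain of C3, N4 and N6, with a formal plus charge on N4 and a formal minus charge on N6. In the hydrogen member C3 carries two hydrogens; in the methoxycarbonyl member it carries one hydrogen and the ester group. The partner is the same alkyne in both: a terminal triple bond C7-C1, with a hydrogen on C1 and, on C7, a methylene that links to a furan ring.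

The same two bonds form in both reactions: C3-C7 and N6-C1. No bond breaks outright. C3-N4 drops to a single bond, and C7-C1 is a triple bond on the left and a double bond on the right. The changed group sits directly on C3, an atom that takes on one of the new bonds.

Each product is a neutral five-membered ring of C3, N4, N6, C1 and C7, with double bonds between N4 and N6 and between C7 and C1. The furan stays attached through its methylene on C7. In the hydrogen member's product C3 is a ring methylene; in the methoxycarbonyl member's product it carries one hydrogen and the ester group and is a stereocentre, drawn as one enantiomer.

The zero of both barriers is the separated molecules; gaps of 1.0 kcal/mol or less are left uncalled; the numbers compared are barriers at B3LYP-D3(BJ)/def2-SVP in the gas phase; each structure is optimised at B3LYP-D3(BJ)/def2-SVP, and the harmonic frequencies are computed on it at the same level; the free energies are for 298.15 K, each molecule taken as an ideal gas at 1 atm; at the saddle point the two molecules move as one: of two molecules' translation and rotation only one molecule's is left, and the free energy counts that loss where the electronic energy does not.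

The hydrogen member's barrier stands at 12.9 kcal/mol and the methoxycarbonyl member's at 13.4 kcal/mol in electronic energy; with 0.5 kcal/mol between the two, the barriers are too close to call.

In free energy the barrier is 25.9 kcal/mol for the hydrogen member and 27.9 kcal/mol for the methoxycarbonyl member: the two lie 2.0 kcal/mol apart, and the hydrogen member has the lower barrier.

The hydrogen member's barrier moves by +13.0 kcal/mol from electronic energy to free energy, the methoxycarbonyl member's by +14.5 kcal/mol; the gap between the two, counted as the methoxycarbonyl member's barrier less the hydrogen member's, changes from +0.5 kcal/mol to +2.0 kcal/mol, by 1.5 kcal/mol.

With 327 pairs of 313 reactions of this class counted, 12.8 kcal/mol is the median size of a barrier's move and 0.6 kcal/mol that of a gap's; eight of ten gaps move by 1.1 kcal/mol or less; of the 226 pairs whose gap is called in electronic energy, the order in free energy is the same in 196, the reverse in none and too close to call in 30; this pair is among those counted.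

Where a further pair of the class comes in, the estimate of the gap in free energy is the gap in electronic energy, to within 1.1 kcal/mol in eight cases of ten; the barriers themselves move at least twice as far: 12.8 kcal/mol in the median against 0.6 kcal/mol; these numbers are on the change of the kind of energy alone, not on how true the harmonic treatment is.

The gap of this pair moves by 1.5 kcal/mol, which lies beyond the 1.1 kcal/mol that covers eight cases of ten; in electronic energy the two are too close to call; in free energy the hydrogen member has the lower barrier.

How often such an estimate holds was counted on some computed cases of the class; for further cases it may hold less often.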